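`C[N+:3](CN)([O-:5])[C:7](C)(C)C`

The bonds change in a ring of three atoms: N3, O5 and C7. I hold on to that triangle and read everything else around it.

The reactant is `C[N+:3](CN)([O-:5])[C:7](C)(C)C`. N3 carries a formal positive charge and four substituents: a methyl group, an aminomethyl group, the oxide O5 with its formal negative charge, and the tert-butyl carbon C7. C7 itself holds three methyl groups besides N3. The product is `C[N:3](CN)[O:5][C:7](C)(C)C`. There N3 is neutral and has three substituents, O5 sits between N3 and C7, and the formal charges are gone.

So the bookkeeping is short. C7-N3 breaks. C7-O5 forms. The nitrogen-oxygen bond is drawn single on both sides, and I leave it alone. The tert-butyl group changes its anchor from one atom of that pair to the neighbour. One molecule in, one molecule out.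

Now the questions. How far from N3 and from O5 does C7 stand at the saddle point? Which of the two changing bonds has come further there? What charge sits on the carbon that is held between two partners?

Geometry comes before anything else. The calculation gives 2.07 Å for C7-N3 and 2.11 Å for C7-O5 at the transition state. That is the triangle in numbers.

Distances alone do not tell me how much bonding is left, so I turn to bond orders, and I fix the terms: charges are IAO charges and bond orders are Wiberg bond orders in the IAO basis, at B3LYP-D3(BJ)/def2-SVP on the data set's geometries. The calculation gives a C7-N3 bond order of 0.34 at the transition state and a C7-O5 bond order of 0.30. On how far each has come: C7-N3 has made 61% of its change in bond order, and C7-O5 has made 27% of its change in bond order. The comparison I asked for is then direct: at the transition state, C7-O5 is less advanced than C7-N3. Averaged over the pair, the two forming and breaking bonds have made 44% of their change in bond order on average at the transition state, and this is a central transition state.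

Next, the charges in the triangle. On the tert-butyl carbon the calculation finds a charge of 0.30 e on C7 at the transition state. Its two partners carry a charge of -0.65 e on O5 and a charge of -0.03 e on N3.

I have the picture of the saddle point. How high does it stand? I need a convention for that: what follows is electronic energy at B3LYP-D3/TZVP in the gas phase wherever nothing else is named, with each barrier counted from the reactant as the data set optimised it on its own. The energies are the RGD1 data set's own, at B3LYP-D3/TZVP; the set assigned the saddle point to this reaction with a trained classifier and reports no path followed from it at a DFT level; bond orders and charges are ours, at B3LYP-D3(BJ)/def2-SVP on the data set's geometries. The data set lists this step in the opposite direction: the side told here as the reactant is the one that it lists as the product, and the barrier told here is counted from the data set's own energies of the saddle point and of that side.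

For the climb the calculation gives a barrier in electronic energy at B3LYP-D3/TZVP in the gas phase (above the reactant as the data set optimised it on its own) that comes to 52.4 kcal/mol.

How do the two sides compare, the one with formal charges on N3 and O5 and the one with none? The calculation gives a reaction energy of -18.9 kcal/mol in electronic energy at B3LYP-D3/TZVP in the gas phase (between the molecules of the two sides, each as the data set optimised it on its own).

That leaves the way back, from the product to the same triangle, for which the calculation gives a reverse barrier in electronic energy at B3LYP-D3/TZVP in the gas phase (above the product as the data set optimised it on its own) that comes to 71.3 kcal/mol.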